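The ring of atoms in which the bonds change has to be read from the drawn step: `[N-:6]=[N+:7]=[O:9].CO[C:8](C)=[CH2:2]>>CO[C@:8]1(C)[N:6]=[N:7][O:9][CH2:2]1`. At the saddle point the reacting atoms form a ring of five atoms: O9, N7 and N6 from `[N-:6]=[N+:7]=[O:9]`, with C8 and C2 from `[CH2:2]=[C:8](C)OC`. The step drawn here, read from left to right, is a 1,3-dipolar cycloaddition of nitrous oxide to an alkene. Which bonds have to change to get from the left side to the right? O9-C2 forms, N6-C8 forms, C2-C8 drops to a single bond, and O9-N7 drops to a single bond. C8 carries the methoxy group and a methyl group, and C2 is a methylene end.

A sceptic asks what has to be known before any energy of this step can be read. The answer begins with the level. The saddle point and the minima on both sides were optimised at B3LYP-D3(BJ)/def2-SVP, and every other level met below is a single point on those geometries. For what comes next, the level is B3LYP-D3(BJ)/def2-SVP in the gas phase, the energies are given in electronic energy and a barrier is counted from the separated molecules, unless something else is named.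

How high is the saddle point, and where do the two sides of the step lie relative to each other? The climb comes out as a 29.4 kcal/mol barrier above the separated molecules, in electronic energy at B3LYP-D3(BJ)/def2-SVP in the gas phase. Beside it stands a -3.6 kcal/mol reaction energy between the separate, relaxed molecules of the two sides, in electronic energy at B3LYP-D3(BJ)/def2-SVP in the gas phase. Is one level enough to go on, and how far does each number differ at the next one?

At B3LYP-D3(BJ)/def2-SVP, in electronic energy, the D3(BJ) dispersion term lowers the barrier, counted from the separated molecules, by 5.2 kcal/mol. Taking that term away leaves a 34.6 kcal/mol barrier above the separated molecules, in electronic energy at B3LYP/def2-SVP//B3LYP-D3(BJ)/def2-SVP in the gas phase. The two sides then stand at a 1.2 kcal/mol reaction energy between the separate, relaxed molecules of the two sides, in electronic energy at B3LYP/def2-SVP//B3LYP-D3(BJ)/def2-SVP in the gas phase.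

What does PBE0-D3(BJ)/def2-SVP say, on the same basis set? On those geometries the calculation returns a 30.3 kcal/mol barrier above the separated molecules, in electronic energy at PBE0-D3(BJ)/def2-SVP//B3LYP-D3(BJ)/def2-SVP in the gas phase. Its companion is a -7.9 kcal/mol reaction energy between the separate, relaxed molecules of the two sides, in electronic energy at PBE0-D3(BJ)/def2-SVP//B3LYP-D3(BJ)/def2-SVP in the gas phase. How far apart are the two levels? Here in electronic energy in the gas phase, the change from B3LYP-D3(BJ)/def2-SVP to PBE0-D3(BJ)/def2-SVP//B3LYP-D3(BJ)/def2-SVP moves the barrier, counted from the separated molecules, by 0.9 kcal/mol: the two values count as about the same.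

Now a level with another basis set as well: what of M06-2X/6-31G(d)? The same structures yield a 31.6 kcal/mol barrier above the separated molecules, in electronic energy at M06-2X/6-31G(d)//B3LYP-D3(BJ)/def2-SVP in the gas phase. For the two sides there is a -14.4 kcal/mol reaction energy between the separate, relaxed molecules of the two sides, in electronic energy at M06-2X/6-31G(d)//B3LYP-D3(BJ)/def2-SVP in the gas phase. Set against the geometry's own level, in electronic energy in the gas phase, the change from B3LYP-D3(BJ)/def2-SVP to M06-2X/6-31G(d)//B3LYP-D3(BJ)/def2-SVP raises the barrier, counted from the separated molecules, by 2.2 kcal/mol.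

Two levels remain, and they share one basis set: what do ωB97M-V/def2-TZVP and ωB97X-D/def2-TZVP give? The former brings a 34.7 kcal/mol barrier above the separated molecules, in electronic energy at ωB97M-V/def2-TZVP//B3LYP-D3(BJ)/def2-SVP in the gas phase. With it comes a -8.6 kcal/mol reaction energy between the separate, relaxed molecules of the two sides, in electronic energy at ωB97M-V/def2-TZVP//B3LYP-D3(BJ)/def2-SVP in the gas phase. As a shift, in electronic energy in the gas phase, the change from B3LYP-D3(BJ)/def2-SVP to ωB97M-V/def2-TZVP//B3LYP-D3(BJ)/def2-SVP raises the barrier, counted from the separated molecules, by 5.3 kcal/mol. The latter brings a 37.7 kcal/mol barrier above the separated molecules, in electronic energy at ωB97X-D/def2-TZVP//B3LYP-D3(BJ)/def2-SVP in the gas phase. With it comes a -3.6 kcal/mol reaction energy between the separate, relaxed molecules of the two sides, in electronic energy at ωB97X-D/def2-TZVP//B3LYP-D3(BJ)/def2-SVP in the gas phase. The last question is the size of this shift, and in electronic energy in the gas phase, the change from B3LYP-D3(BJ)/def2-SVP to ωB97X-D/def2-TZVP//B3LYP-D3(BJ)/def2-SVP raises the barrier, counted from the separated molecules, by 8.3 kcal/mol.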